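`C[CH2:1][NH:5]CC#N`

Both reactants are secondary amines in which N5 carries a cyanomethyl group on one side and C1 on the other. The step is drawn as `C[CH2:1][NH:5]CC#N>>C[CH-:1][NH2+:5]CC#N` for the methyl member and as `N#CC[NH:5][CH3:1]>>N#CC[NH2+:5][CH2-:1]` for the hydrogen member. H1 leaves C1 and goes to the neighbouring N5: C1-H1 breaks and N5-H1 forms. C1, N5 and H1 make up a ring of three atoms at the transition state. The product is drawn with a negative formal charge on C1 and a positive one on N5.

What is changed? The group on C1, an atom that gives up a bond in the step. In `C[CH2:1][NH:5]CC#N` it is a methyl group, in `[CH3:1][NH:5]CC#N` a hydrogen. The cyanomethyl group on N5 is common to both.

What would one expect from the structures alone? The forecaster reasoned that a product with separated charges should place the transition state close to the product. It reasoned that whatever acts on the carbanion centre would then reach the barrier as well. The forecaster argued that a methyl group on C1 would push electron density toward a carbon that already holds an excess. The forecaster concluded that the methyl member should face the harder climb.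

How high are the two barriers? Energies are needed now, and what follows is electronic energy at ωB97M-V/def2-TZVP on geometries from B3LYP-D3(BJ)/def2-SVP in the gas phase wherever nothing else is named, with each barrier counted from the minimum at the reactant end of the path. The calculation finds that the barrier in electronic energy above the minimum at the reactant end of the path at ωB97M-V/def2-TZVP//B3LYP-D3(BJ)/def2-SVP in the gas phase of the methyl member and that of the hydrogen member lie 0.6 kcal/mol apart, which counts as about the same. As for the forecast, the blind forecast that the hydrogen member would have the lower barrier does not hold: the barrier in electronic energy above the minimum at the reactant end of the path at ωB97M-V/def2-TZVP//B3LYP-D3(BJ)/def2-SVP in the gas phase for the hydrogen member, 85.1 kcal/mol, and that for the methyl member, 85.7 kcal/mol, are about the same.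

Where on the path does the saddle point lie? According to the calculation, the transition state is late in both members.

How far have N5-H1 and C1-H1 come there? For this question, bond orders are Wiberg bond orders in the IAO basis, at B3LYP-D3(BJ)/def2-SVP. By the calculation's count, the two members are about the same in the mean share of their change in bond order that the two forming and breaking bonds have made, the share of its change in bond order that N5-H1 has made, the share of its change in bond order that C1-H1 has made and the synchronicity, all at the transition state.

Where does the step end? At the product end of the path the calculation finds that the reaction energy in electronic energy between the minima at the two ends of the path at ωB97M-V/def2-TZVP//B3LYP-D3(BJ)/def2-SVP in the gas phase for the hydrogen member, 68.2 kcal/mol, is lower than that for the methyl member, 70.0 kcal/mol.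

What do the barriers look like at the level of the geometries themselves? There the calculation gives a barrier for the methyl member of 86.3 kcal/mol in electronic energy above the minimum at the reactant end of the path at B3LYP-D3(BJ)/def2-SVP in the gas phase. Beside it stands a barrier for the hydrogen member of 86.6 kcal/mol in electronic energy above the minimum at the reactant end of the path at B3LYP-D3(BJ)/def2-SVP in the gas phase.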